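How high is the barrier of this one step? I write the reaction down: `c1c(N)c(ncc1S(=O)(c1ccc(F)cc1)=O)C(=O)N[CH2:5][C@H:8](C(F)(F)F)[O:7][C:1](=[O:9])C>>[C:1]([OH:9])(=[O:7])C.c1c(ccc(S(c2cc(c(nc2)C(N/[CH:5]=[CH:8]\C(F)(F)F)=O)N)(=O)=O)c1)F`. This is a loss of acetic acid from an acetate.

I read the left side now. C1 is the carbonyl carbon of the acetate. O9 is its double-bonded oxygen, and O7 links it to C8. C8 carries the trifluoromethyl group. C5 stands next to C8 and carries H5 and the amide nitrogen. That nitrogen is joined to a carbonyl on a pyridine ring, and the ring bears an amino group and a sulfonyl group with a fluorophenyl ring on it.

Now the right side. The former H5 sits on O9. O7 is bonded to C1 only. C8 and C5 share a double bond. I can commit to a list from these drawings. O9-H5 forms. O7-C8 breaks. C5-H5 breaks. C1-O9 falls to a single bond. C1-O7 turns into a double bond. C8-C5 turns into a double bond.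

That gives me my questions. Where does H5 stand between C5 and O9 in the transition state? How long is O7-C8 there?

I take the reactant as my baseline. It has O7-C8 measuring 1.43 Å at the path's reactant end and a C5-H5 distance of 1.09 Å at the path's start. The saddle point has 1.24 Å for O9-H5 and 1.90 Å for O7-C8 and 1.36 Å for C5-H5. The acetic acid on the product side has O9-H5 at 0.97 Å in the path's last minimum.

Lengths alone leave me short of a measure for each bond, and I want one. For that, GFN2-xTB gave the Wiberg bond orders. How far has each bond changed at the transition state? The three bonds that form or break show O9-H5 with a bond order of 0.43 in the transition state, O7-C8 with a bond order of 0.40 and C5-H5 with a bond order of 0.39. The heavy-atom skeleton shows C1-O9 with a bond order of 1.42, C1-O7 with a bond order of 1.45 and C8-C5 with a bond order of 1.36.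

I have the geometry, so I turn to the energy. A neural network potential named OrbMol v2 provided both geometries and energies. The potential approximates ωB97M-V/def2-TZVPD. A small network taught on like steps at the potential's target DFT level corrected the electronic energies. Here, barriers count from the minimum on the reactant side, in gas-phase electronic energy. Back to my opening question: this step carries an activation barrier of 52.9 kcal/mol. What is the energy balance of the step? I write down a reaction energy of 4.7 kcal/mol between the minima at either end, with the products still together as one complex. The barrier comes from a single starting conformer. Zero-point energy is not part of the electronic energies, while a hydrogen moves in this step.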